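`O=[C:5]=[C:9](F)F.Cl[C:1]#[CH:7]`

Two fluorines sit on C9 of the ketene, the carbon next to C5, which carries the oxygen; on the alkyne, chlorine sits on C1 and hydrogen on C7: `O=[C:5]=[C:9](F)F.Cl[C:1]#[CH:7]>>O=[C:5]1[C:9](F)(F)[CH:7]=[C:1]1Cl`. The step drawn here, read from left to right, is a [2+2] cycloaddition of a ketene with an alkyne to a cyclobutenone. The ketene brings its C9-C5 double bond and the alkyne its C1-C7 triple bond. Two bonds form: C9-C7 joins the carbon with the two fluorines to the alkyne carbon with the hydrogen, and C5-C1 joins the carbon with the oxygen to the alkyne carbon with the chlorine. C9-C5 drops to a single bond. The product has a new four-membered ring of carbons, C5, C9, C7 and C1 around it, in which C5 is a ketone carbon, C9 bears its two fluorines, and what remains of the triple bond is a double bond joining C7, with its hydrogen, to C1, with its chlorine. Electronic energies in the gas phase, barriers from the separated molecules; both levels on geometries from B3LYP-D3(BJ)/def2-SVP. This step's barrier is 7.9 kcal/mol at B3LYP-D3(BJ)/def2-SVP and 9.7 kcal/mol at B3LYP-D3(BJ)/def2-TZVP: it moves by +1.8 kcal/mol. Over 73 steps of the class, computed alike, that change has a median of +2.9 kcal/mol; its middle eight tenths run from +2.0 kcal/mol to +3.7 kcal/mol: this step lies under the lower end of that span. For a next step computed alike expect the barrier at B3LYP-D3(BJ)/def2-TZVP within 0.9 kcal/mol of its barrier at B3LYP-D3(BJ)/def2-SVP plus the class's median: it held in eight of ten or more of these steps. With nothing added this step's barriers at B3LYP-D3(BJ)/def2-SVP and at B3LYP-D3(BJ)/def2-TZVP lie 1.8 kcal/mol apart; the class's median added gives a sum of 10.8 kcal/mol, 1.1 kcal/mol away: outside the allowance. This step is itself among the 73 steps counted.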